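`CO[C@@:8]12[CH:9]=[CH:5][C@@H:4]([CH2:7][CH2:10]1)[C:11](C#N)=[CH:3]2`

Note to self, start from the drawing. The methoxy group sits on bridgehead C8 and the cyano group on C11, which is bonded to the other bridgehead, C4. A two-carbon bridge, C7 and C10, links the two bridgeheads. The step as drawn is `CO[C@@:8]12[CH:9]=[CH:5][C@@H:4]([CH2:7][CH2:10]1)[C:11](C#N)=[CH:3]2>>CO[c:8]1[cH:9][cH:5][cH:4][c:11](C#N)[cH:3]1.[CH2:7]=[CH2:10]`.

As drawn, from left to right, this step is a retro-Diels-Alder loss of an alkene from a bicyclooctadiene to an arene.

Two bonds break, C8-C10 and C4-C7, and C7-C10 rises to a double bond.

From the structures alone, one would expect aromatization to drive the step downhill. The forecaster reasoned that two alkenes and two sigma bonds would be traded for an arene ring and one alkene. It thought that turning two sigma bonds into two pi bonds would offset part of that gain, so the reaction energy should stay moderately negative. The forecaster expected the cyclic transition state to have a moderate barrier. The forecaster reasoned that the methoxy group on C8 and the cyano group on C11 would polarise the breaking bonds and trim that barrier.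

Before any numbers, the convention for these notes: energies are given in electronic energy at ωB97M-V/def2-TZVP//B3LYP-D3(BJ)/def2-SVP in the gas phase and a barrier is counted from the reactant at its lowest located minimum, unless something else is named.

The saddle point comes with a barrier of 33.2 kcal/mol in electronic energy above the reactant at its lowest located minimum at ωB97M-V/def2-TZVP//B3LYP-D3(BJ)/def2-SVP in the gas phase. The blind forecast of 35.0 kcal/mol for the barrier in electronic energy above the reactant at its lowest located minimum at ωB97M-V/def2-TZVP//B3LYP-D3(BJ)/def2-SVP in the gas phase turned out 1.8 kcal/mol too high, which counts as a hit.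

Now the same saddle point in the other kinds of energy, rung by rung. The first rung is a barrier of 30.8 kcal/mol in electronic energy with zero-point energy above the reactant at its lowest located minimum at ωB97M-V/def2-TZVP//B3LYP-D3(BJ)/def2-SVP in the gas phase. Enthalpy comes next, as a barrier of 31.1 kcal/mol in enthalpy above the reactant at its lowest located minimum at ωB97M-V/def2-TZVP//B3LYP-D3(BJ)/def2-SVP in the gas phase. Then the calculation arrives at a barrier of 30.6 kcal/mol in free energy (harmonic, 1 atm) above the reactant at its lowest located minimum at ωB97M-V/def2-TZVP//B3LYP-D3(BJ)/def2-SVP in the gas phase. Going from electronic energy to free energy (harmonic, 1 atm) at B3LYP-D3(BJ)/def2-SVP in the gas phase lowers the barrier, counted from the reactant at its lowest located minimum, by 2.6 kcal/mol. Treating the soft vibrations differently leaves a barrier of 30.5 kcal/mol in free energy (low modes after Grimme, 1 atm) above the reactant at its lowest located minimum at ωB97M-V/def2-TZVP//B3LYP-D3(BJ)/def2-SVP in the gas phase.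

A standard state is the reference pressure or concentration to which every species in a free energy is referred. Switching that reference gives a barrier of 30.6 kcal/mol in free energy (harmonic, 1 M) above the reactant at its lowest located minimum at ωB97M-V/def2-TZVP//B3LYP-D3(BJ)/def2-SVP in the gas phase, and with the Grimme treatment it gives a barrier of 30.5 kcal/mol in free energy (low modes after Grimme, 1 M) above the reactant at its lowest located minimum at ωB97M-V/def2-TZVP//B3LYP-D3(BJ)/def2-SVP in the gas phase.

Next question: where does the count start? Everything so far starts from the reactant at its lowest located minimum. The minimum at the reactant end of the path is a starting point of its own, and from there the calculation has a barrier of 32.5 kcal/mol in electronic energy above the minimum at the reactant end of the path at ωB97M-V/def2-TZVP//B3LYP-D3(BJ)/def2-SVP in the gas phase.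

Last, where the step leads. The path ends with a reaction energy that comes to -9.2 kcal/mol in electronic energy between the minima at the two ends of the path at B3LYP-D3(BJ)/def2-SVP in the gas phase. The same two ends carry a reaction energy that comes to -3.4 kcal/mol in electronic energy between the minima at the two ends of the path at ωB97M-V/def2-TZVP//B3LYP-D3(BJ)/def2-SVP in the gas phase. Separation gives a reaction energy that comes to -0.1 kcal/mol in electronic energy between the separate, relaxed molecules of the two sides at ωB97M-V/def2-TZVP//B3LYP-D3(BJ)/def2-SVP in the gas phase. The blind forecast of -24.0 kcal/mol for the reaction energy in electronic energy between the separate, relaxed molecules of the two sides at ωB97M-V/def2-TZVP//B3LYP-D3(BJ)/def2-SVP in the gas phase turned out 23.9 kcal/mol too low.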